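Two bonds carry this case, one to make and one to break, and you can read both off the reaction as drawn: `C[SiH:2](C)[C@@H:8]1[CH:3]=[CH:5][CH:7]=[C:4]1c1ccc(Br)cc1>>C[SiH:2](C)[C@:4]1(c2ccc(Br)cc2)[CH:8]=[CH:3][CH:5]=[CH:7]1`. As drawn, from left to right, this step is a [1,5]-sigmatropic shift of a silyl group around a cyclopentadiene ring. So which two bonds are they? Si2-C4 forms and Si2-C8 breaks.

Now take the left side slowly. What do you see? A ring of five carbons: C8, C3, C5, C7 and C4, closed by the link between C4 and C8. C8 is the one saturated member of that ring, and it carries a hydrogen and the silicon atom Si2. The two double bonds of the ring are C5-C3 and C4-C7. C3, C5 and C7 each carry one hydrogen. C4, the ring neighbour of C8, bears a para-bromophenyl group and has no hydrogen.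

And the right side? Si2 now stands on C4, which makes C4 the saturated member of the ring, carrying both the silicon and the para-bromophenyl group. C8, C3, C5 and C7 each carry one hydrogen. C8 and C4 are ring neighbours on both sides of the arrow, so the silicon moves to the adjacent ring atom.

What happens to the double bonds? C8-C3 rises to a double bond, and C7-C5 rises to a double bond. C4-C7 drops to a single bond, and C5-C3 drops to a single bond. You can trace this around the ring by hand, label by label.

What does the moving group bear? Si2 has two methyl groups and a hydrogen of its own, on both sides of the arrow. Does any hydrogen change its atom? No: the hydrogen on C8 stays on C8, and the hydrogen on Si2 stays on Si2. The bromine stands on the aryl ring, para to the carbon bonded to C4. Neither molecule has a formal charge.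

Counted from the minimum at the reactant end of the path, the energies are electronic, at B3LYP-D3(BJ)/def2-SVP in the gas phase; how far a bond has come is measured by the share made of its change in Wiberg bond order from end to end of the path. This step's barrier is 16.4 kcal/mol and its reaction energy +6.3 kcal/mol. The saddle point in numbers: Si2-C4 2.22 Å (bond order 0.36) and Si2-C8 2.21 Å (bond order 0.38). The 152 steps of its class, computed alike, have a median of 51% for how far the two forming and breaking bonds have come at the saddle point, and eight of ten lie between 49% and 54%; here it is 51% on the mean: this step lies inside that span. These steps split at their median reaction energy, +1.4 kcal/mol: the half with the lower reaction energies has its saddle points at a median of 50%, the other half at 52%: in this class the bonds have come less far at the saddle points of the steps with the lower reaction energies; this step is of the half with the higher reaction energies. Taken class by class, 87 classes computed alike: the classes' saddle points lie at a median of 27% in the third with the most downhill median reaction energies (-107.9 kcal/mol to -31.5 kcal/mol), 39% in the middle third, 51% in the third at the uphill end (-9.5 kcal/mol to +39.7 kcal/mol); this step's class, at +1.4 kcal/mol, belongs to the last third; for related steps textbooks know this direction, the more downhill the earlier the saddle point, as the Hammond postulate. On a next step of this step's class allow for 3 points to either side of the class's median: eight of ten or more of its steps lie within that; less far the lower that next step's reaction energy.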